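The first thought on seeing `C1CC1[N+:2](=[CH2:7])[O-:5].C1C[CH:6]=[CH:4]1>>C1CC1[N:2]1[CH2:7][C@H:4]2CC[C@H:6]2[O:5]1` is of a new ring closing onto the four-membered ring of the alkene. As drawn, from left to right, this step is a 1,3-dipolar cycloaddition of a nitrone to an alkene. Partner A is `[CH2:7]=[N+:2]([O-:5])C1CC1`, which bears N2, O5 and C7, and partner B is `[CH:6]1=[CH:4]CC1`, which bears C4 and C6. In partner A, N2 carries the cyclopropyl group, a double bond to C7 and a single bond to O5, with a formal positive charge on N2 and a formal negative charge on O5. C7 is a methylene end that bears only hydrogen. In partner B, C4 and C6 are joined by the double bond of a four-membered ring, and each of them bears one hydrogen. Two bonds form, C7-C4 and O5-C6, and the product holds a ring of five atoms, N2, C7, C4, C6 and O5, fused to the four-membered ring at C4-C6. C7-N2 drops to a single bond, and C4-C6 drops to a single bond.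

The forecaster reasoned that partner A was close to its most reactive form, with only hydrogen on C7 and a small cyclopropyl group on N2. It reasoned that the cyclopropyl group should conjugate only weakly with the dipole. The forecaster thought that the two alkene carbons should become tetrahedral with some relief to the four-membered ring, and it expected that to make the barrier smaller than for an ordinary disubstituted alkene. The forecaster concluded that the barrier in electronic energy above the separated molecules should reflect these two reactive partners. It expected a strongly exothermic step. The forecaster reasoned that such a step should pass through an early transition state. It expected both forming bonds to be still long at that point, with O5-C6 a little longer than C7-C4.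

The setting, unless another is named: electronic energy, ωB97M-V/def2-TZVP//B3LYP-D3(BJ)/def2-SVP, the gas phase, with a barrier measured from the separated molecules. The separate partners come first, by their frontier orbitals. For partner A, the calculation places the HOMO of partner A at -6.1 eV at B3LYP-D3(BJ)/def2-SVP and the LUMO of partner A at -0.7 eV at B3LYP-D3(BJ)/def2-SVP. Partner B has the HOMO of partner B at -6.8 eV at B3LYP-D3(BJ)/def2-SVP and the LUMO of partner B at 0.4 eV at B3LYP-D3(BJ)/def2-SVP. Across the two partners, the gap from the HOMO of partner B to the LUMO of partner A at B3LYP-D3(BJ)/def2-SVP, 6.1 eV, is smaller than the gap from the HOMO of partner A to the LUMO of partner B at B3LYP-D3(BJ)/def2-SVP, 6.5 eV. Between the two sides of the step stands a reaction energy of -43.7 kcal/mol at ωB97M-V/def2-TZVP//B3LYP-D3(BJ)/def2-SVP in the gas phase, in electronic energy, between the separate, relaxed molecules of the two sides. Along the way, the path has a single stage, and the saddle point on it has a single imaginary frequency of 441i cm-1. How high does that saddle point stand? Keeping the structures of the saddle point and of the minima on both sides as B3LYP-D3(BJ)/def2-SVP gave them, the barrier in electronic energy above the separated molecules in the gas phase is 9.0 kcal/mol at B3LYP-D3(BJ)/def2-SVP, 9.0 kcal/mol at B3LYP-D3(BJ)/6-31G(d), 13.7 kcal/mol at B3LYP-D3(BJ)/def2-TZVP, 11.0 kcal/mol at ωB97X-D/def2-SVP and 14.8 kcal/mol at ωB97M-V/def2-TZVP. The blind forecast of 12.5 kcal/mol for the barrier in electronic energy above the separated molecules at ωB97M-V/def2-TZVP//B3LYP-D3(BJ)/def2-SVP in the gas phase came out 2.3 kcal/mol too low.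

Now the geometry of the saddle point. It is endo: the rest of the alkene's ring, the ring that holds C4 and C6, points to the side of N2. The optimised structure has C7-C4 measuring 2.09 Å at the transition state. The forecast of 2.20 Å for C7-C4 came out 0.11 Å too long, which counts as a hit. Turning to the carbon-oxygen contact, the structure has O5-C6 measuring 2.22 Å. The forecast of 2.26 Å for O5-C6 came out 0.04 Å too long, which counts as a hit. For scale, the product end of the path has C7-C4 measuring 1.53 Å at the product end of the path and O5-C6 measuring 1.42 Å.

How far have the bonds come at the saddle point? Bond orders are Wiberg bond orders in the IAO basis and charges are IAO charges, at B3LYP-D3(BJ)/def2-SVP. The forming bonds carry a bond order of 0.43 for C7-C4 at the transition state and a bond order of 0.31 for O5-C6. The partners' own bonds in the ring come out at a bond order of 1.34 for C7-N2, a bond order of 1.47 for C4-C6 and a bond order of 1.22 for N2-O5. C7-C4 has covered 43% of the way to its product bond order, and O5-C6 has covered 32% of the way to its product bond order. On average the two forming bonds stand at 37% of their change in bond order. The saddle point has a synchronicity of 0.85 at the transition state. For the motion over the saddle point, C7-C4 makes up 73% of the stretching of the two forming bonds in the imaginary mode, and O5-C6 makes up 27% of the stretching of the two forming bonds in the imaginary mode. The blind forecast that the transition state would be early holds: the saddle point is early.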